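In `C[Si](C)(C)[C@@H:6]1[C:9](=O)[CH:4]=[C:1]1CC#N>>C[Si](C)(C)/[CH:6]=[C:1](/CC#N)[CH:4]=[C:9]=O` the bonds that have to be remade are C9-C6, which has to break, and C9-C4, C1-C6 and C4-C1, which have to change their order. The step drawn here, read from left to right, is an electrocyclic ring opening of a cyclobutenone to a vinylketene. The reactant is a cyclobutenone, a four-membered carbocycle that holds one ketone carbon and one carbon-carbon double bond. Going round this ring, C6 is bonded to C9, C9 to C4, C4 to C1, and C1 back to C6. C9 is the carbonyl carbon and carries the oxygen through a double bond. C4 and C1 are the two alkene carbons. C6 is the saturated ring carbon, and it carries one hydrogen and the trimethylsilyl group, attached through silicon. C4 carries one hydrogen. C1 carries the cyanomethyl group, in which a methylene joins C1 to the cyano group. The carbonyl carbon C9 thus stands between the silyl-bearing C6 and the alkene carbon C4, and the cyanomethyl-bearing C1 is bonded to C6 and C4.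

The product is an open chain, the vinylketene, in which the four-membered ring is gone. Its backbone runs from C6 through C1 and C4 to C9 and ends at the oxygen. C9-C6 breaks, and it is the one bond of the step that does. C9-C4 rises to a double bond, and C9 then carries two double bonds, one to C4 and one to its oxygen: this is the ketene unit. C1-C6 rises to a double bond. C4-C1 drops to a single bond, and it now links the new alkene to the ketene unit. The substituents stay where they were. The trimethylsilyl group remains on C6, which keeps its hydrogen and is now an alkene carbon. The cyanomethyl group remains on C1, and the hydrogen remains on C4. The bonds within the trimethylsilyl and cyanomethyl groups are untouched by the step.

Counted from the minimum at the reactant end of the path, the energies are electronic, at B3LYP-D3(BJ)/def2-SVP in the gas phase; how far a bond has come is measured by the share made of its change in Wiberg bond order from end to end of the path. The step has a barrier of 21.6 kcal/mol and a reaction energy of -0.6 kcal/mol. At the saddle point C9-C6 measures 2.16 Å (bond order 0.40). The breaking bond has come 59% of its way at the saddle point; the 632 steps of its class computed alike show a median of 59%, eight of ten between 56% and 63%: this step lies inside that span. These steps split at their median reaction energy, -1.5 kcal/mol: the half with the lower reaction energies has its saddle points at a median of 58%, the other half at 60%: in this class the bonds have come less far at the saddle points of the steps with the lower reaction energies; this step is of the half with the higher reaction energies. The 87 classes computed alike, cut in three by their median reaction energies: in the most downhill third (-107.9 kcal/mol to -31.5 kcal/mol) the classes' saddle points lie at a median of 27%, in the middle third at 39%, in the third at the uphill end (-9.5 kcal/mol to +39.7 kcal/mol) at 51%; this step's class, at -1.5 kcal/mol, is of the last third; for related steps textbooks know this direction, the more downhill the earlier the saddle point, as the Hammond postulate. Within 4 points of the median of this step's class: there lie eight of ten or more of its steps, and so much a next step of the class has to allow for; less far the lower that next step's reaction energy.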